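What sits at the reacting atoms? In `C[NH:9][CH:7]([OH:2])[C:3](=O)[CH:1]=[O:6]`, C7 carries a hydroxyl group, O2 with H2, and a methylamino group through N9, which bears a methyl group and a hydrogen. C7 is bonded to C3, a ketone carbon, and C3 is bonded to C1, the carbon of an aldehyde group with O6. With labels, the step reads `C[NH:9][CH:7]([OH:2])[C:3](=O)[CH:1]=[O:6]>>O=[C:3]=[CH:1][OH:6].C[NH:9][CH:7]=[O:2]`.

The bonds that change in this step: a hydrogen-oxygen bond forms, a carbon-carbon bond breaks, a hydrogen-oxygen bond breaks, a carbon-carbon single bond becomes a double bond, a carbon-oxygen single bond becomes a double bond and a carbon-oxygen double bond becomes a single bond; the members of its class, steps that start from one molecule, drawn from two public data sets and recomputed here, share this pattern.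

The class takes in which changing bonds share an atom and leaves out all else in a structure; in size the members go up to 10 non-hydrogen atoms.

Where does the hydrogen go? O2-H2 breaks and O6-H2 forms: H2 passes from the hydroxyl oxygen to the aldehyde oxygen.

What becomes of the chain? C3-C7 breaks, and the one molecule parts into two. C7 leaves with N9 and O2 in an amide, `C[NH:9][CH:7]=[O:2]`. C7-O2 rises to a double bond there. The other product is `O=[C:3]=[CH:1][OH:6]`, a ketene with a hydroxyl group on C1. C1-C3 rises to a double bond, C1-O6 drops to a single bond, and C3 now bears two double bonds, one to C1 and one to its ketone oxygen.

What shape do the reacting atoms take at the saddle point? There, six of the seven named atoms form a ring, made up of O2, H2, O6, C1, C3 and C7, and N9 lies outside it.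

B3LYP-D3(BJ)/def2-SVP, gas phase, for energies, geometries and harmonic frequencies alike; in this class one molecule passes through the saddle point, and both barriers count from the minimum at the reactant end of the path.

Vibrations keep half a quantum each even at absolute zero: the zero-point energy; its change on the way to the saddle point goes into the barrier.

This step's barrier goes from 30.8 kcal/mol in electronic energy to 27.4 kcal/mol with zero-point energy: by -3.4 kcal/mol.

Four in five of 31 counted steps of the class show a correction from -4.4 kcal/mol to -2.2 kcal/mol, median -3.7 kcal/mol; this step's correction lies inside that range.

Taking 3.7 kcal/mol off the electronic barrier of each of these steps gave the one with zero-point energy to within 1.5 kcal/mol in at least four cases in five: the margin to keep.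

Applied here the rule yields 27.1 kcal/mol, the calculation 27.4 kcal/mol; that leaves 0.3 kcal/mol, which is inside the margin. B3LYP-D3(BJ)/def2-SVP puts this step's electronic barrier too low: on the same geometries ωB97M-V/def2-TZVP gives 37.8 kcal/mol.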